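`COc1cccc(-c2ccc(-[c:9]3[n:7][s:3][c:8](=O)[o:6]3)o2)c1`

Which of the bonds C9-O6, S3-C8, C9-N7 and C8-O6 have to be broken or made in `COc1cccc(-c2ccc(-[c:9]3[n:7][s:3][c:8](=O)[o:6]3)o2)c1>>COc1cccc(-c2ccc([C:9]#[N+:7][S-:3])o2)c1.O=[C:8]=[O:6]`? The step drawn here, read from left to right, is a loss of carbon dioxide from a 1,3,4-oxathiazol-2-one to a nitrile sulfide.

Start with the left side. You see three rings in a row: a benzene ring, a furan ring in the middle and a five-membered heterocycle at the end. The benzene ring also carries a methoxy group, meta to its link to the furan ring. The heterocycle is closed by the atoms C9, N7, S3, C8 and O6. C9 bears the furan ring and is bonded to N7 and O6. C8 carries an exocyclic carbonyl oxygen and is bonded to S3 and O6. N7 and S3 are joined to each other and carry no further group.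

What stands on the right? Two molecules: the nitrile sulfide, which keeps the furan and benzene rings, and carbon dioxide. Which bonds are gone? C9-O6 breaks, and S3-C8 breaks. Which bonds are new? Look for a bond between two atoms that were apart on the left, and you find none. C8-O6 rises to a double bond, and C8, O6 and the carbonyl oxygen make up the carbon dioxide. C9-N7 is drawn as a triple bond in the nitrile sulfide. In that molecule C9 bears the furan ring, N7 has a formal positive charge, and S3 has a formal negative charge and is bonded to N7 alone.

The geometries come from B3LYP-D3(BJ)/def2-SVP and stay the same at both levels; electronic energies in the gas phase are used throughout; a reaction energy is the difference between the separate, relaxed molecules of the two sides. This step's reaction energy reads 8.7 kcal/mol at B3LYP/def2-SVP and 13.3 kcal/mol at B3LYP-D3(BJ)/def2-SVP: the reaction energy shifts by +4.6 kcal/mol. In this class, with 261 steps counted, the shift has its median at +4.8 kcal/mol; +4.5 kcal/mol to +5.3 kcal/mol holds eight of ten; this step is among those counted and lies inside that span. For a further step in this class, the estimate of the reaction energy at B3LYP-D3(BJ)/def2-SVP is the value at B3LYP/def2-SVP plus 4.8 kcal/mol; the margin is 0.5 kcal/mol (how far the span above reaches from its median); the margin tells how well the one level can stand in for the other in this class, not how accurate either is. Worked on this step, 8.7 kcal/mol plus 4.8 kcal/mol makes 13.5 kcal/mol, where B3LYP-D3(BJ)/def2-SVP gives 13.3 kcal/mol; the difference, 0.2 kcal/mol, is inside the margin.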